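On seeing `c1ccc(cc1)CN1C(C[C@H](c2cc(ccc2F)F)[C@H](C1)C[NH2+:3][C@@:5]([O-:1])(OC(C)(C)C)Oc1ccccc1)=O.c1[nH:9][c:6](=[O:10])ccc1>>c1cc(O[C@@:5]([NH:3]C[C@H]2CN(C(C[C@@H]2c2cc(F)ccc2F)=O)Cc2ccccc2)(OC(C)(C)C)[OH:1])ccc1.[n:9]1[c:6]([OH:10])cccc1`, the forecaster pictured the pyridone as a shuttle working at both of its ends. What happens here is a proton relay by way of 2-pyridone that turns a zwitterionic tetrahedral adduct into the neutral one.

In the substrate, C5 bears a tert-butoxy group, a phenoxy group, the negatively charged O1 and the positively charged N3, and N3 carries H3. The remainder of the substrate is a six-membered ring with an amide group, a benzyl group on the ring nitrogen and a difluorophenyl group on a ring carbon. In the pyridone, N9 carries H9 and C6 carries O10. Two bonds form, O1-H9 and H3-O10, and two break, N3-H3 and N9-H9. On the product side O1 bears the former H9, O10 bears the former H3 and N9 bears no hydrogen.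

The forecaster reasoned that the separated charges of the substrate would be poorly supported in the gas phase. It judged that O1 would remain a strong base and N3 a strong acid. Neutralising both charges should give a large driving force, even after paying for the hydroxypyridine form. The forecaster expected the reactants to lie high in energy with short contacts in place. It reasoned that the remaining barrier would come mostly from moving light atoms along those contacts and from slight distortion of the ring.

For the lengths, the forecaster mistakenly reasoned that the pyridone would be the more acidic partner for the alkoxide, though the N3 ammonium is the stronger acid. It expected H9 to move before H3, with O10 picking up H3 as negative charge gathered on the pyridone. The highest point should fall near the middle of the H9 transfer or slightly past it, with H9 a little closer to O1 than to N9.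

The source of energies and geometries is the neural network potential OrbMol v2. Values are gas-phase electronic energy, measured from the path's first minimum; at the start of the path the molecules form one complex.

The step has a 5.5 kcal/mol barrier. The blind forecast of 3.0 kcal/mol for the barrier was 2.5 kcal/mol too low. Across the step the calculation yields a reaction energy of -2.3 kcal/mol from the first minimum to the last, where the products lie together as one complex. The start is one located arrangement of the partners, in one conformer, which need not be the lowest.

Geometry comes next, and GFN2-xTB yielded the Wiberg bond orders. The two bonds that break appear in the reactants with an N3-H3 separation of 1.05 Å at the start of the path and N9-H9 at 1.04 Å at the reactant end. The two bonds that form appear in the products with O1-H9 at 1.00 Å at the product end and H3-O10 at 0.99 Å at the product end of the path.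

Between these two pictures stands the transition state, which has N3-H3 with a bond order of 0.38 in the transition structure and H3-O10 with a bond order of 0.48. The bonds to H9 appear there with N9-H9 with a bond order of 0.65 and O1-H9 with a bond order of 0.23. In this structure H3 is further along than H9, so the guess that H9 would move first did not hold. At C5 and in the pyridone ring, the same structure has C5-O1 with a bond order of 1.20 and O10-C6 with a bond order of 1.30.

The lengths around H3 in the optimised saddle point are N3-H3 at 1.34 Å in the transition state and H3-O10 at 1.18 Å in the transition structure.

That leaves H9, the hydrogen between N9 and O1. On the oxygen side the calculation places O1-H9 at 1.42 Å in the transition state. The guess of 1.17 Å for O1-H9 was 0.25 Å too short. The nitrogen side of this hydrogen shows N9-H9 at 1.12 Å in the transition state. The forecast of 1.30 Å for N9-H9 ended up 0.18 Å too long. The potential stands in for ωB97M-V with def2-TZVPD. The energy of the saddle point was lowered by three tenths of a kcal/mol, a shift fitted to DFT on similar steps. Zero-point energy is missing from the electronic energies, and a hydrogen moves in this step.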